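Which groups sit on the reacting atoms can be read from the drawing `CC(C)(c1ccc(F)cc1)[C:3]#[CH:6].Cl[B:2](Cl)[Cl:4]>>CC(C)(c1ccc(F)cc1)/[C:3](=[CH:6]/[B:2](Cl)Cl)[Cl:4]`. The step drawn here, read from left to right, is a haloboration of an alkyne, boron and the halogen adding to one side over four centres.

The reacting carbons are the two alkyne carbons of the left-hand organic molecule. C6 is the terminal carbon and carries one hydrogen. Its partner C3 is bonded to a carbon bearing two methyl groups and a phenyl ring, and that ring has a fluorine para to the point of attachment. The other molecule is boron trichloride, in which B2 is bonded to three chlorine atoms, Cl4 among them.

Two bonds form and one breaks. The new bond C6-B2 joins boron to the terminal carbon. The new bond C3-Cl4 joins chlorine to the carbon next to the methyl-bearing centre. B2-Cl4 breaks, and Cl4 passes from boron to C3. Between C6 and C3 the drawing has a triple bond on the left and a double bond on the right.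

In the product, C3 carries Cl4 and the methyl-bearing carbon, while C6 carries its hydrogen and B2, which now has two chlorine atoms. The drawn geometry of the double bond places B2 and Cl4 on the same side of C6-C3, with the hydrogen and the methyl-bearing carbon on the other side. Neither side of the drawing shows a formal charge.

Every barrier here is an electronic energy at B3LYP-D3(BJ)/def2-SVP; the geometries are those optimised in the gas phase, and a solvent model enters by single-point energies on them; as its zero a barrier has the separated molecules. The barrier of this step is 5.3 kcal/mol in the gas phase, 2.4 kcal/mol in a conductor-like polarizable continuum model of toluene; that makes a shift of -2.9 kcal/mol. Taking the 87 counted steps of the class together, eight of ten shifts lie from -3.0 kcal/mol to -0.9 kcal/mol, around a median of -1.9 kcal/mol; this step, itself counted, lies within that span. With a further step of the class in view, the barrier in the conductor-like model of toluene is estimated as the one in the gas phase less 1.9 kcal/mol, plus or minus 1.1 kcal/mol (so far does the span reach from its median); what the margin covers is the shift's spread among the counted steps, not a model's error; at 1.1 kcal/mol the margin is over half of the median's 1.9 kcal/mol: the rule says which way the barrier shifts rather than how far. For the step at hand, 5.3 kcal/mol less 1.9 kcal/mol gives 3.4 kcal/mol; in the conductor-like model of toluene the calculation finds 2.4 kcal/mol, so that 1.0 kcal/mol lies between the two, inside the margin; without the 1.9 kcal/mol of the rule the gap is 2.9 kcal/mol.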